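The question asks, for the step `C[C:7](C)=[C:2]=O.COC(C)=[C:8]=[O:4]>>CO/C(C)=[C:8]1\[C:7](C)(C)[C:2](=O)[O:4]1`, which bonds between the labelled atoms are made and which are broken, what sits at those atoms, and where its barrier stands among the steps of its class. The step drawn here, read from left to right, is a [2+2] cycloaddition of two ketenes to a 4-alkylidene beta-lactone (the diketene type).

The bonds to be made are C7-C8 and C2-O4. Both of them join the two molecules to each other. No atom leaves either molecule, and no bond is broken outright. Two further bonds change in order, each drawn double on the left and single on the right. C7-C2 drops to a single bond. C8-O4 drops to a single bond.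

One reactant is the ketene `C[C:7](C)=[C:2]=O`. Its C7 is the terminal carbon of the ketene unit and carries two methyl groups besides C2. C2 is the central ketene carbon, doubly bonded to C7 on one side and to an unlabelled oxygen atom on the other. That oxygen stays doubly bonded to C2 on the right-hand side of the reaction.

The other reactant is the ketene `COC(C)=[C:8]=[O:4]`. Here C8 is the central ketene carbon, doubly bonded to O4 on one side and to an unlabelled carbon on the other, and that unlabelled carbon bears a methoxy group and a methyl group. O4 is the terminal oxygen of this ketene. So one molecule reacts at its carbon-carbon double bond, C7-C2, and the other at its carbon-oxygen double bond, C8-O4.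

The product `CO/C(C)=[C:8]1\[C:7](C)(C)[C:2](=O)[O:4]1` has a new four-membered ring of C7, C2, O4 and C8. In that ring C7 bears the two methyl groups, C2 bears the carbonyl oxygen, and C8 bears the exocyclic double bond to the carbon with the methoxy and methyl groups.

On geometries from B3LYP-D3(BJ)/def2-SVP throughout: electronic energies in the gas phase, with barriers from the separated molecules. At B3LYP/def2-SVP this step's barrier is 16.4 kcal/mol, at B3LYP-D3(BJ)/def2-SVP 8.9 kcal/mol: a move by -7.5 kcal/mol. That move has a median of -6.1 kcal/mol in its class (266 steps computed alike) and runs from -7.6 kcal/mol to -4.8 kcal/mol in eight of ten: this step lies inside that span. The barrier at B3LYP/def2-SVP with the class's median added came within 1.5 kcal/mol of the barrier at B3LYP-D3(BJ)/def2-SVP in eight of ten or more of these steps: allow for as much on a next step of the class. For this step the sum is 10.3 kcal/mol and the barrier at B3LYP-D3(BJ)/def2-SVP 8.9 kcal/mol: 1.4 kcal/mol apart, within the allowance.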